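`C[c:9]1[n:5]o[c:1](CO)[cH:3]1`

The bonds that change in this step involve C1, C3, C9 and N5, and at the saddle point the reacting atoms C1 and N5 form a ring of three atoms with the bridging oxygen. The starting material `C[c:9]1[n:5]o[c:1](CO)[cH:3]1` is a five-membered heterocycle in which the ring oxygen links C1 and N5. C1 carries the hydroxymethyl group and C9 carries the methyl group, with C3 between the two carbons. In the product `C[C:9]1=[CH:3][C:1]2(CO)O[N:5]12` the atoms C1 and N5 are bonded directly. C1-N5 forms. The ring oxygen stays attached to both atoms, so the product as drawn contains a small ring of carbon, oxygen and nitrogen fused to a four-membered ring. The drawn double bonds are relocated as well. C1-C3 drops to a single bond. C9-C3 rises to a double bond. C9-N5 drops to a single bond.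

A review of this case has two things to ask. How high is the barrier for closing a bond across the heterocycle? How much does that number move when the same structures are evaluated at other levels? The saddle point and the minima on both sides were optimised at B3LYP-D3(BJ)/def2-SVP, and every other level enters as a single point on those structures. One convention applies throughout: unless something else is named, an energy here is an electronic energy at B3LYP-D3(BJ)/def2-SVP in the gas phase, and a barrier is counted from the minimum at the reactant end of the path.

For the geometry's own level the result is a barrier of 93.9 kcal/mol in electronic energy above the minimum at the reactant end of the path at B3LYP-D3(BJ)/def2-SVP in the gas phase. The product end of the path is reached with a 70.8 kcal/mol reaction energy in electronic energy between the minima at the two ends of the path at B3LYP-D3(BJ)/def2-SVP in the gas phase.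

What does the dispersion term contribute? Leaving it out yields a barrier of 93.9 kcal/mol in electronic energy above the minimum at the reactant end of the path at B3LYP/def2-SVP//B3LYP-D3(BJ)/def2-SVP in the gas phase, accompanied by a 70.4 kcal/mol reaction energy in electronic energy between the minima at the two ends of the path at B3LYP/def2-SVP//B3LYP-D3(BJ)/def2-SVP in the gas phase. Stated as a shift, at B3LYP-D3(BJ)/def2-SVP, in electronic energy, the D3(BJ) dispersion term moves the barrier, counted from the minimum at the reactant end of the path, by 0.0 kcal/mol, which counts as about the same.

The next level in the sequence differs from the geometry's own in both parts of its name. There the calculation finds a barrier of 92.3 kcal/mol in electronic energy above the minimum at the reactant end of the path at M06-2X/def2-TZVP//B3LYP-D3(BJ)/def2-SVP in the gas phase. The companion quantity is a 66.8 kcal/mol reaction energy in electronic energy between the minima at the two ends of the path at M06-2X/def2-TZVP//B3LYP-D3(BJ)/def2-SVP in the gas phase. Against the starting level, going from B3LYP-D3(BJ)/def2-SVP to M06-2X/def2-TZVP//B3LYP-D3(BJ)/def2-SVP, in electronic energy in the gas phase, lowers the barrier, counted from the minimum at the reactant end of the path, by 1.6 kcal/mol.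

The remaining level shares the basis set of the previous one. Its single points return a barrier of 90.5 kcal/mol in electronic energy above the minimum at the reactant end of the path at ωB97M-V/def2-TZVP//B3LYP-D3(BJ)/def2-SVP in the gas phase, and with it a 66.6 kcal/mol reaction energy in electronic energy between the minima at the two ends of the path at ωB97M-V/def2-TZVP//B3LYP-D3(BJ)/def2-SVP in the gas phase. What is shown is confined to these four levels and this one saddle point, and for the final comparison, going from B3LYP-D3(BJ)/def2-SVP to ωB97M-V/def2-TZVP//B3LYP-D3(BJ)/def2-SVP, in electronic energy in the gas phase, lowers the barrier, counted from the minimum at the reactant end of the path, by 3.4 kcal/mol.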